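`CO[C:6]([CH:9]=[CH2:2])=[CH2:8].COC(=O)[C:5](Cl)=[CH2:7]`

Two carbon-carbon bonds have to be made: C2-C7 forms and C8-C5 forms. No bond is broken outright. The two reactants are `CO[C:6]([CH:9]=[CH2:2])=[CH2:8]` and `COC(=O)[C:5](Cl)=[CH2:7]`. In the diene, C2 and C8 are the two methylene ends, C6 bears the methoxy group, and C9 joins C6 to C2. In the other reactant, C7 is a methylene end, while C5 bears both the chlorine atom and the ester group. As the new bonds close, C2-C9 drops to a single bond, C6-C8 drops to a single bond and C7-C5 drops to a single bond. Between them, C9-C6 rises to a double bond. The product is `COC(=O)[C@@:5]1(Cl)[CH2:8][C:6](OC)=[CH:9][CH2:2][CH2:7]1`, a cyclohexene in which C5 has become a stereocentre with four different neighbours.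

At the saddle point the reacting atoms form a ring of six atoms, the diene is s-cis, and the approach is exo. The saddle point and the minima on both sides were optimised at B3LYP-D3(BJ)/def2-SVP; each of the other levels is a single point on those structures.

How high is the barrier at each level? What does each level say about the reaction energy? By how much does each of the other levels differ from the level of the geometries?

As a convention, energies are given in electronic energy at B3LYP-D3(BJ)/def2-SVP in the gas phase, unless something else is named, and a barrier is counted from the separated molecules. With that settled, the barrier in electronic energy above the separated molecules in the gas phase, always with the saddle point and the minima on both sides as optimised at B3LYP-D3(BJ)/def2-SVP, comes to 11.2 kcal/mol at B3LYP-D3(BJ)/def2-SVP, 15.6 kcal/mol at B3LYP-D3(BJ)/def2-TZVP, 14.8 kcal/mol at M06-2X/6-31G(d) and 18.2 kcal/mol at M06-2X/def2-TZVP.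

The reaction energies are taken in the same order of levels. The optimisation level yields a reaction energy of -48.9 kcal/mol in electronic energy between the separate, relaxed molecules of the two sides at B3LYP-D3(BJ)/def2-SVP in the gas phase. Next comes a reaction energy of -40.6 kcal/mol in electronic energy between the separate, relaxed molecules of the two sides at B3LYP-D3(BJ)/def2-TZVP//B3LYP-D3(BJ)/def2-SVP in the gas phase. With the second density functional the calculation finds a reaction energy of -53.4 kcal/mol in electronic energy between the separate, relaxed molecules of the two sides at M06-2X/6-31G(d)//B3LYP-D3(BJ)/def2-SVP in the gas phase. The remaining single point has a reaction energy of -46.7 kcal/mol in electronic energy between the separate, relaxed molecules of the two sides at M06-2X/def2-TZVP//B3LYP-D3(BJ)/def2-SVP in the gas phase.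

The shifts of the barrier come next, level by level. Set against B3LYP-D3(BJ)/def2-SVP, B3LYP-D3(BJ)/def2-TZVP//B3LYP-D3(BJ)/def2-SVP raises the barrier, counted from the separated molecules, by 4.4 kcal/mol, both in electronic energy in the gas phase. Set against B3LYP-D3(BJ)/def2-SVP, M06-2X/6-31G(d)//B3LYP-D3(BJ)/def2-SVP raises the barrier, counted from the separated molecules, by 3.6 kcal/mol, both in electronic energy in the gas phase. Set against B3LYP-D3(BJ)/def2-SVP, M06-2X/def2-TZVP//B3LYP-D3(BJ)/def2-SVP raises the barrier, counted from the separated molecules, by 7.0 kcal/mol, both in electronic energy in the gas phase.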